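A: Start with the drawing, `[H]/N=C(/C=O)O[CH:8]=[O:6]`. C8 is the carbon of a formate ester group. It carries H8, the doubly bonded O6 and the ester oxygen. That ester oxygen leads on to an imine carbon, which also bears an aldehyde group.

B: And the product?

A: `[H]/N=C(/C=O)[O+]=[C-:8][OH:6]`. The former H8 now sits on O6, and C8 is drawn with a negative formal charge next to a positively charged ester oxygen. So C8-H8 breaks and O6-H8 forms. In the drawing C8-O6 drops to a single bond, and the bond between C8 and the ester oxygen rises to a double bond. The imine and the aldehyde are drawn the same on both sides.

B: Three reacting atoms, then: H8, C8 and O6. They form a ring of three atoms at the transition state. What would one guess from that alone?

A: A forecaster who saw only the structures reasoned that a hydrogen shift through so tight a ring should be costly. It reasoned that the two oxygen atoms on C8 would steady the product, and that this should take something off the barrier. The forecaster judged the step to be strongly uphill and therefore expected a transition state that resembles the product. It expected C8-H8 to loosen as the hydrogen swings over, and that O6-H8 would tighten only afterwards. With one migrating atom and one saddle, the forecaster expected one continuous stage with no plateau.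

B: Before any energies, what are the conventions?

A: For the energies, barriers are counted from the minimum at the reactant end of the path; unless something else is named they are given in electronic energy, in the gas phase, at B3LYP-D3(BJ)/def2-SVP. For the bonding, the charges are IAO charges and the bond orders are of Wiberg's kind, in the IAO basis.

B: Then walk the path. Where does H8 stand between its two partners at the top?

A: The calculation gives the summit as follows: at 32% of the stretch of the path in which the bonds change the electronic energy at B3LYP-D3(BJ)/def2-SVP in the gas phase is 81.8 kcal/mol above the minimum at the reactant end of the path, with O6-H8 at 1.22 Å (bond order 0.32), C8-H8 at 1.25 Å (0.52).

B: So where on the path is the saddle, against what was guessed?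

A: On that question, the blind forecast that the transition state would be late does not hold: judged by how far the bond changes have come, the transition state is early.

B: How high is the climb?

A: The calculation gives an 81.8 kcal/mol barrier in electronic energy above the minimum at the reactant end of the path at B3LYP-D3(BJ)/def2-SVP in the gas phase. A second level on the same geometry gives a 79.4 kcal/mol barrier in electronic energy above the minimum at the reactant end of the path at ωB97M-V/def2-TZVP//B3LYP-D3(BJ)/def2-SVP in the gas phase.

B: And the guessed height?

A: Here the blind forecast of 70.0 kcal/mol for the barrier in electronic energy above the minimum at the reactant end of the path at B3LYP-D3(BJ)/def2-SVP in the gas phase came out 11.8 kcal/mol too low.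

B: Now look past the summit, toward the product end. What is there to see of the old bond to carbon and the new bond to oxygen?

A: Close to the end of the stretch, at 98% of the stretch of the path in which the bonds change the electronic energy at B3LYP-D3(BJ)/def2-SVP in the gas phase is 54.4 kcal/mol above the minimum at the reactant end of the path, with O6-H8 at 0.98 Å (bond order 0.77), C8-H8 at 1.63 Å (0.05).

B: Is there any pause on the way between those two places?

A: On the shape of the path, the blind forecast that the path would run in one stage holds: along the path the bonds change in one stage.

B: That leaves the sequence of the two bonds to H8.

A: The calculation marks a midpoint for each: C8-H8 reaches half of its change at 39% of the stretch of the path in which the bonds change, and O6-H8 reaches half of its change at 44% of that stretch.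

B: And the verdict on the sequence?

A: On that point, the blind forecast that C8-H8 would change before O6-H8 along the path stays open: the calculation does not settle it.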